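Take the reaction as drawn, `Fc1ccc([N:9]=[N+:5]=[N-:4])cc1.C[C:7]#[C:2]c1ccccn1>>C[c:7]1[n:4][n:5][n:9](-c2ccc(F)cc2)[c:2]1-c1ccccn1`, and look at what sits on each reacting atom. On the azide, N9 carries a phenyl ring with a fluorine on the carbon opposite the azide group, N5 stands in the middle of the chain, and N4 is its bare end. On the alkyne, C2 carries a pyridine ring, joined through the carbon next to the ring nitrogen, and C7 carries a methyl group. The new bonds are N9-C2 and N4-C7. The product is a five-membered ring of three nitrogens and two carbons, with the methyl group and the pyridine ring on neighbouring carbons.

As drawn, from left to right, this step is a 1,3-dipolar cycloaddition of an azide to an alkyne.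

Anyone planning to make this ring wants to know how high the barrier is, and a barrier from a calculation is always a barrier at some level. Here the saddle point and the minima on both sides were optimised at B3LYP-D3(BJ)/def2-SVP, and every other level is a single point on those geometries. How far does the barrier differ from one level to the next? And how far does the reaction energy differ? The setting, unless another is named: electronic energy, B3LYP-D3(BJ)/def2-SVP, the gas phase, with a barrier measured from the separated molecules.

Start with the same functional and a bigger basis set. Set against B3LYP-D3(BJ)/def2-SVP, B3LYP-D3(BJ)/def2-TZVP//B3LYP-D3(BJ)/def2-SVP raises the barrier, counted from the separated molecules, by 3.4 kcal/mol; both barriers are in electronic energy in the gas phase. Next comes a change of functional, with two basis sets to look at. Set against B3LYP-D3(BJ)/def2-SVP, M06-2X/6-311+G(d,p)//B3LYP-D3(BJ)/def2-SVP raises the barrier, counted from the separated molecules, by 5.8 kcal/mol; both barriers are in electronic energy in the gas phase. The second basis set is the next case. Set against B3LYP-D3(BJ)/def2-SVP, M06-2X/def2-TZVP//B3LYP-D3(BJ)/def2-SVP raises the barrier, counted from the separated molecules, by 9.3 kcal/mol; both barriers are in electronic energy in the gas phase. Two further functionals remain, each with one basis set. Set against B3LYP-D3(BJ)/def2-SVP, PBE0-D3(BJ)/def2-TZVP//B3LYP-D3(BJ)/def2-SVP raises the barrier, counted from the separated molecules, by 3.3 kcal/mol; both barriers are in electronic energy in the gas phase. The final case is this. Set against B3LYP-D3(BJ)/def2-SVP, ωB97M-V/def2-TZVP//B3LYP-D3(BJ)/def2-SVP raises the barrier, counted from the separated molecules, by 5.8 kcal/mol; both barriers are in electronic energy in the gas phase.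

Now the barriers themselves, in that same order. On the geometries optimised at B3LYP-D3(BJ)/def2-SVP, the saddle point's and those of the minima on both sides, the barrier in electronic energy above the separated molecules in the gas phase comes to 13.2 kcal/mol at B3LYP-D3(BJ)/def2-SVP, 16.6 kcal/mol at B3LYP-D3(BJ)/def2-TZVP, 19.0 kcal/mol at M06-2X/6-311+G(d,p), 22.5 kcal/mol at M06-2X/def2-TZVP, 16.5 kcal/mol at PBE0-D3(BJ)/def2-TZVP and 19.0 kcal/mol at ωB97M-V/def2-TZVP.

The other number a chemist reads is the energy between the two starting molecules and the finished ring. The calculation arrives at a -70.1 kcal/mol reaction energy at B3LYP-D3(BJ)/def2-SVP in the gas phase, in electronic energy, between the separate, relaxed molecules of the two sides. The first single point on those geometries brings a -62.4 kcal/mol reaction energy at B3LYP-D3(BJ)/def2-TZVP//B3LYP-D3(BJ)/def2-SVP in the gas phase, in electronic energy, between the separate, relaxed molecules of the two sides. Then come a -70.2 kcal/mol reaction energy at M06-2X/6-311+G(d,p)//B3LYP-D3(BJ)/def2-SVP in the gas phase, in electronic energy, between the separate, relaxed molecules of the two sides and a -66.5 kcal/mol reaction energy at M06-2X/def2-TZVP//B3LYP-D3(BJ)/def2-SVP in the gas phase, in electronic energy, between the separate, relaxed molecules of the two sides. The remaining two are a -72.7 kcal/mol reaction energy at PBE0-D3(BJ)/def2-TZVP//B3LYP-D3(BJ)/def2-SVP in the gas phase, in electronic energy, between the separate, relaxed molecules of the two sides and a -71.4 kcal/mol reaction energy at ωB97M-V/def2-TZVP//B3LYP-D3(BJ)/def2-SVP in the gas phase, in electronic energy, between the separate, relaxed molecules of the two sides.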